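In `C/[N+:5]([O-:8])=[CH:4]/C1CC1.COB(OC)[C:6]#[CH:7]>>COB(OC)[C:6]1=[CH:7][C@@H:4](C2CC2)[N:5](C)[O:8]1`, two new bonds have to be made: C4-C7 and O8-C6. C4 carries the cyclopropyl ring and a hydrogen and is double-bonded to N5. N5 bears a methyl group and a formal positive charge, and it is joined to O8, which holds a formal negative charge. C6 and C7 are the two ends of the triple bond: C6 bears the boron with its two methoxy groups, and C7 bears a hydrogen. C4-N5 drops to a single bond, and the triple bond C7-C6 is a double bond on the product side. The drawn product holds a five-membered ring of O8, C6, C7, C4 and N5.

As drawn, from left to right, this step is a 1,3-dipolar cycloaddition of a nitrone to an alkyne.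

How high is the barrier to this step, and how far does that number differ from level to level on the same structures? The saddle point and the minima on both sides were optimised at B3LYP-D3(BJ)/def2-SVP, and every other level named below is a single point on those geometries. Here the level is B3LYP-D3(BJ)/def2-SVP in the gas phase, energies are told in electronic energy and a barrier is measured from the separated molecules, save where something else is named.

What does each of the other levels do to the barrier? Staying with the basis set of the geometry, in electronic energy in the gas phase, the change from B3LYP-D3(BJ)/def2-SVP to B3LYP/def2-SVP//B3LYP-D3(BJ)/def2-SVP raises the barrier, counted from the separated molecules, by 8.9 kcal/mol. The same basis set serves the next level too, and in electronic energy in the gas phase, the change from B3LYP-D3(BJ)/def2-SVP to PBE0-D3(BJ)/def2-SVP//B3LYP-D3(BJ)/def2-SVP lowers the barrier, counted from the separated molecules, by 1.9 kcal/mol. With the basis set exchanged as well, in electronic energy in the gas phase, the change from B3LYP-D3(BJ)/def2-SVP to PBE0-D3(BJ)/def2-TZVP//B3LYP-D3(BJ)/def2-SVP raises the barrier, counted from the separated molecules, by 3.7 kcal/mol. Back on the opening basis set, in electronic energy in the gas phase, the change from B3LYP-D3(BJ)/def2-SVP to ωB97X-D/def2-SVP//B3LYP-D3(BJ)/def2-SVP raises the barrier, counted from the separated molecules, by 2.1 kcal/mol.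

Which barriers stand behind these shifts? The saddle point of this step carries a barrier of 3.7 kcal/mol in electronic energy above the separated molecules at B3LYP-D3(BJ)/def2-SVP in the gas phase. The same structures then carry a barrier of 12.6 kcal/mol in electronic energy above the separated molecules at B3LYP/def2-SVP//B3LYP-D3(BJ)/def2-SVP in the gas phase. Next comes a barrier of 1.8 kcal/mol in electronic energy above the separated molecules at PBE0-D3(BJ)/def2-SVP//B3LYP-D3(BJ)/def2-SVP in the gas phase, and for the same saddle point there is also a barrier of 14.3 kcal/mol in electronic energy above the complex of the two partners at PBE0-D3(BJ)/def2-SVP//B3LYP-D3(BJ)/def2-SVP in the gas phase. Keep basis-set superposition in mind: with a double-zeta basis, partners that sit close use each other's basis functions, so the complex and the saddle point both come out a few kcal/mol too low relative to the separated molecules.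

The series goes on with the other basis set. Here the calculation finds a barrier of 7.4 kcal/mol in electronic energy above the separated molecules at PBE0-D3(BJ)/def2-TZVP//B3LYP-D3(BJ)/def2-SVP in the gas phase. Its closing member is a barrier of 5.8 kcal/mol in electronic energy above the separated molecules at ωB97X-D/def2-SVP//B3LYP-D3(BJ)/def2-SVP in the gas phase.

What separates the two sides of the step, the starting molecules and the finished ring? The geometry's own level comes first, with a -43.9 kcal/mol reaction energy in electronic energy between the separate, relaxed molecules of the two sides at B3LYP-D3(BJ)/def2-SVP in the gas phase. Beside it stands a -37.2 kcal/mol reaction energy in electronic energy between the separate, relaxed molecules of the two sides at B3LYP/def2-SVP//B3LYP-D3(BJ)/def2-SVP in the gas phase. The next two levels bring a -51.0 kcal/mol reaction energy in electronic energy between the separate, relaxed molecules of the two sides at PBE0-D3(BJ)/def2-SVP//B3LYP-D3(BJ)/def2-SVP in the gas phase and a -44.2 kcal/mol reaction energy in electronic energy between the separate, relaxed molecules of the two sides at PBE0-D3(BJ)/def2-TZVP//B3LYP-D3(BJ)/def2-SVP in the gas phase. The series closes with a -49.3 kcal/mol reaction energy in electronic energy between the separate, relaxed molecules of the two sides at ωB97X-D/def2-SVP//B3LYP-D3(BJ)/def2-SVP in the gas phase.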